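Here is your molecule: `C=[C:9](C)[C@@H:1]1[CH2:3][C@H:7]([N:5](C)c2ncnc3[nH]ccc23)[C@H:2]([CH3:8])[CH2:4][CH2:6]1`. Start at the far end of the drawing, with the fused aromatic system, a pyrimidine sharing an edge with a pyrrole. Find the pyrimidine carbon that carries N5; it stands between a ring nitrogen and a fusion carbon. N5 holds a methyl group of its own, and its third bond takes you to C7, where the moving part begins. Now go round. C7-C2 brings you to the carbon bearing the methyl group C8. C2-C4 and C4-C6 are plain methylene links. C6-C1 takes you to the carbon bearing C9, the middle carbon of an isopropenyl group. C1-C3-C7 then brings you home through a last methylene. Every ring atom is carbon, every ring bond is single, and only C1, C2 and C7 carry groups. Notice that C2 and C7 are neighbours, whereas C3 stands between C1 and C7.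

What happens here is a cyclohexane ring passing out of its chair. Every atom keeps its neighbours, and C1, C2 and C7 keep their drawn configurations; what turns are the torsions about the ring bonds. The origin of both geometries and energies is OrbMol v2 (a neural network potential).

What does the drawing leave open? First, which way does each group point? In the chair, C9 on C1 is equatorial, C8 on C2 is axial and N5 on C7 is equatorial. A ring like this has a pair of chairs to offer, so which one are you leaving? The path starts from this chair, which need not be the lower one. And where does the ring go? The two minima are a chair and a twist-boat. How deep is the pucker along the way? At the transition state the ring's puckering amplitude comes to 0.60 Å; it is 0.59 Å in the chair and 0.80 Å in the twist-boat. The potential was trained to match ωB97M-V with def2-TZVPD.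

Now, what does the trip cost you? The scale is gas-phase electronic energy, from the starting minimum, unless noted. On the way up the ring pays a climb of 11.1 kcal/mol in electronic energy to the saddle point, and beside it you can set 11.5 kcal/mol as the free energy of activation at 298 K (low modes after Grimme). One initial conformer lies behind the barrier. Now look at the end of the path. Counted from the start, the final form is 5.1 kcal/mol higher in electronic energy. In free energy at 298 K, the end minus the start is 5.2 kcal/mol. Your twist-boat stands behind 6.0 kcal/mol in electronic energy for the reverse step. This is the first leg of a ring inversion; the way on to the other chair was not computed.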